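Bonds to make in `Cc1cccc([C:5]#[N+:2][S-:9])c1.C[C:4]#[CH:6]>>Cc1cccc(-[c:5]2[n:2][s:9][c:4](C)[cH:6]2)c1`: C5-C6 and S9-C4, both new. As drawn, from left to right, this step is a 1,3-dipolar cycloaddition of a nitrile sulfide to an alkyne. As drawn, every atom that starts out bonded to a neighbour stays bonded to it. Two further bonds stay but change: C5-N2 starts as a triple bond and ends as a ring bond, and C6-C4 starts as the triple bond of the alkyne and also ends as a ring bond.

Now the partners, one at a time. The left-hand molecule is `Cc1cccc([C:5]#[N+:2][S-:9])c1`. Its reacting chain is three atoms long: C5 is triple-bonded to N2, and N2 is singly bonded to S9. N2 carries the formal plus charge and S9 the formal minus. S9 is the end of the chain and bears no other group. C5 bears the aryl group, a phenyl ring with a methyl group meta to the ring carbon attached to C5.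

The other molecule is `[CH:6]#[C:4]C`, propyne. Its two reacting atoms are the alkyne carbons. C4 bears a methyl group, and C6 bears the terminal hydrogen.

The drawing also fixes the orientation. C5, the aryl-bearing carbon, is joined to C6, the hydrogen-bearing carbon. S9, the bare chain end, is joined to C4, the methyl-bearing carbon.

The product is `Cc1cccc(-[c:5]2[cH:6][c:4](C)[s:9][n:2]2)c1`, an isothiazole: a five-membered ring with sulfur and nitrogen side by side, and with no formal charges as drawn. Walking round it from sulfur gives S9, N2, C5, C6, C4 and back to S9. The old chain makes up one stretch of that walk and the old alkyne carbons the other, with the new bonds C5-C6 and S9-C4 as the two links between them.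

Substituents on the finished ring: the aryl group on C5, hydrogen on C6, methyl on C4, and nothing further on N2 or S9. The aryl group sits next to the hydrogen-bearing carbon, and the methyl group sits on the carbon next to sulfur. The phenyl ring and both methyl groups come through the step as drawn, with their own bonds off the list of changes.

At B3LYP-D3(BJ)/def2-SVP in the gas phase: electronic energies, counted from the complex of the two partners; a bond's progress is the share made of its change in Wiberg bond order between the path's two ends. The step has a barrier of 14.1 kcal/mol and a reaction energy of -72.7 kcal/mol. The saddle point has C5-C6 at 2.24 Å (bond order 0.25) and S9-C4 at 2.83 Å (bond order 0.20). On the mean the two forming bonds have come 19% of their way at the saddle point; the 205 steps of its class computed alike show a median of 18%, eight of ten between 16% and 20%: this step lies at the upper edge of that span, within a point of its end. These steps split at their median reaction energy, -75.4 kcal/mol: the more downhill half has its saddle points at a median of 17%, the other half at 19%: in this class the bonds have come less far at the saddle points of the more downhill steps; this step is of the less downhill half. Three classes, computed alike and ordered by their median reaction energies, each with that median and, behind it, the median of how far the bonds have come at its saddle points: this step's class, 205 steps: -75.4 kcal/mol, 18%; a transfer of two hydrogens from formic acid to a carbonyl group, drawn as one step, 66 steps: -17.7 kcal/mol, 42%; a loss of carbon dioxide from a 1,3,4-oxathiazol-2-one to a nitrile sulfide, 44 steps: +8.6 kcal/mol, 62%. Within 2 points of the median of this step's class: there lie eight of ten or more of its steps, and so much a next step of the class has to allow for; less far the more downhill that next step is.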